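`Cl[C:9]([CH:4]=[C:2]=[O:5])=[O:6].Fc1cccc([CH:3]=[O:7])c1`

Bonds to make: O6-C3 and C2-O7, in `Cl[C:9]([CH:4]=[C:2]=[O:5])=[O:6].Fc1cccc([CH:3]=[O:7])c1>>Fc1cccc([C@@H:3]2[O:6][C:9](Cl)=[CH:4][C:2](=[O:5])[O:7]2)c1`.

The step drawn here, read from left to right, is a [4+2] cycloaddition of an alpha-oxoketene with a carbonyl compound to a 1,3-dioxin-4-one.

Left side, the oxoketene: `Cl[C:9]([CH:4]=[C:2]=[O:5])=[O:6]`. C2 is the ketene carbon, double-bonded to both C4 and O5. C4 carries one hydrogen and links to C9. C9 is an acid chloride carbon, holding the chlorine and double-bonded to O6.

Left side, the partner: `Fc1cccc([CH:3]=[O:7])c1`, an aromatic aldehyde. C3 carries one hydrogen, is double-bonded to O7 and is attached to a benzene ring, with the ring's fluorine meta to that attachment point.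

Right side: `Fc1cccc([C@@H:3]2[O:6][C:9](Cl)=[CH:4][C:2](=[O:5])[O:7]2)c1`, a single molecule with a six-membered ring made of C3, O6, C9, C4, C2 and O7.

The new O6-C3 bond ties the acid chloride oxygen to the aldehyde carbon. The new C2-O7 bond ties the ketene carbon to the aldehyde oxygen. No atom leaves, and no bond is lost outright. O6-C9 drops to a single bond. C4-C2 drops to a single bond. C3-O7 drops to a single bond. C9-C4 rises to a double bond.

On the product side, C3 is an acetal carbon with O6, O7, a hydrogen and the fluorophenyl group, and it is drawn as a stereocentre of one defined configuration. C9 holds the chlorine on the ring double bond. C2 holds O5 as a carbonyl oxygen outside the ring.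

The energies are electronic, in the gas phase; each reaction energy is taken between the separate, relaxed molecules of the two sides; the two levels differ in how the energy is computed, not in the structures: the geometries are those of B3LYP-D3(BJ)/def2-SVP.

From B3LYP-D3(BJ)/def2-SVP to B3LYP-D3(BJ)/def2-TZVP this step's reaction energy goes from -16.8 kcal/mol to -10.2 kcal/mol; that is a shift of +6.6 kcal/mol.

Over 473 counted steps of this class, the shift has a median of +7.6 kcal/mol, eight of ten from +6.4 kcal/mol to +9.2 kcal/mol; among those counted, this step lies inside that span.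

Given a further step of the class, the reaction energy at B3LYP-D3(BJ)/def2-TZVP is estimated as the one at B3LYP-D3(BJ)/def2-SVP plus 7.6 kcal/mol, give or take 1.6 kcal/mol, as far as that span reaches from the median; the margin tells how well the one level can stand in for the other in this class, not how accurate either is.

On this step: -16.8 kcal/mol plus 7.6 kcal/mol gives -9.2 kcal/mol, where B3LYP-D3(BJ)/def2-TZVP gives -10.2 kcal/mol; the two values lie 1.0 kcal/mol apart, inside the margin. B3LYP-D3(BJ)/def2-TZVP puts this step's reaction energy too high: on the same geometries ωB97M-V/def2-TZVP gives -18.1 kcal/mol.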